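`C[CH:8](C)[CH2:4][CH2:3][CH:2]=O`

Begin with the ring of four reacting atoms at the saddle point, C2, C3, C4 and C8, and with the reaction that holds them: `C[CH:8](C)[CH2:4][CH2:3][CH:2]=O>>C[CH:8](C)[CH:2]=O.[CH2:3]=[CH2:4]`. The class of this step gathers steps that start from one molecule, drawn from two public data sets and recomputed at one level, in each of which, as here, a carbon-carbon bond forms, two carbon-carbon bonds break and a carbon-carbon single bond becomes a double bond. The sorting looks at the changing bonds and at which of them share an atom, at nothing beyond in the molecule; the members hold up to 10 non-hydrogen atoms.

What do you have at the start? You have one open-chain aldehyde and no partner. Read along its chain from the oxygen. C2 is the aldehyde carbon, and it bears that oxygen and one hydrogen. C3 and C4 are two neighbouring methylene groups, each with two hydrogens. C8 is the branching carbon, and it bears one hydrogen and two methyl groups.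

Which bonds change? You can read that off the labels. C3-C2 breaks, and C8-C4 breaks as well, in the same step. The chain is cut at two places, on either side of the methylene pair. Which atoms then gain a new bond? C8-C2 forms between the two atoms that have each lost a carbon neighbour. C4-C3 rises to a double bond, and C3 and C4 make up ethene, `C=C`. The other product is `C[CH:8](C)[CH:2]=O`, in which the aldehyde carbon C2 now bears C8 with its two methyl groups.

In this class one molecule passes through the saddle point; level, geometries and harmonic frequencies: B3LYP-D3(BJ)/def2-SVP; an ideal gas, 298.15 K, 1 atm; barriers count from the minimum at the reactant end of the path. Zero-point energy, thermal enthalpy and entropy all change on the way up; the first two changes, and minus the temperature times the third, make the electronic barrier a free energy of activation. In free energy the barrier of this step reads 91.8 kcal/mol, in electronic energy 94.0 kcal/mol: they differ by the correction, -2.2 kcal/mol. Counted over 406 of the class's steps, the correction has a median of -2.1 kcal/mol; the middle four fifths reach from -3.5 kcal/mol to -1.0 kcal/mol; the step told here lies inside that range. For a further step of the class: its electronic barrier less 2.1 kcal/mol, margin 1.4 kcal/mol: enough in at least four of five counted steps. The rule's answer for this step is 91.9 kcal/mol, the calculated barrier 91.8 kcal/mol; they part by 0.1 kcal/mol: inside the margin.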